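Across `CC(C)C[C@H:6]([CH:8]=[CH2:4])[N+:5](C)(C)[O-:1]>>CC(C)C/[CH:6]=[CH:8]/[CH2:4][O:1][N:5](C)C`, C4-O1 has to be made and C6-N5 has to be broken. As drawn, from left to right, this step is a [2,3]-Meisenheimer rearrangement of an allylic amine oxide. In the reactant, N5 carries a formal positive charge and is bonded to two methyl groups, to C6 and to O1, while O1 carries the formal negative charge. C6 is a stereocentre: it bears one hydrogen, an isobutyl group and a vinyl group, whose inner carbon is C8 and whose terminal methylene is C4. The atoms O1, N5, C6, C8 and C4 make up an open chain with O1 and C4 at its two ends. The product has no formal charges. C4 is now a methylene carbon bonded to O1, and N5 is bonded to O1 and the two methyl groups. C8-C6 rises to a double bond and C4-C8 drops to a single bond. The new alkene is drawn trans, with the isobutyl group on C6 and the methylene carbon C4 on C8, and C6 is no longer a stereocentre. On geometries from B3LYP-D3(BJ)/def2-SVP throughout: electronic energies in the gas phase, with barriers from the reactant at its lowest located minimum. Between M06-2X/def2-TZVP and ωB97M-V/def2-TZVP this step's barrier moves by -1.1 kcal/mol: from 21.8 kcal/mol to 20.7 kcal/mol. That move has a median of -1.5 kcal/mol in its class (33 steps computed alike) and runs from -1.9 kcal/mol to +0.2 kcal/mol in eight of ten: this step lies inside that span. The class moves by -1.5 kcal/mol in the median, by less than its allowance; on a single step the median may help or not; for a next step of this class computed alike, add the class's median to its barrier at M06-2X/def2-TZVP and allow 1.7 kcal/mol either way for the barrier at ωB97M-V/def2-TZVP: the sum lay that near in eight of ten or more of the steps counted. Left as it stands, this step's 21.8 kcal/mol at M06-2X/def2-TZVP lies 1.1 kcal/mol from its barrier at ωB97M-V/def2-TZVP; the class's median added gives a sum of 20.3 kcal/mol, 0.4 kcal/mol away: within the allowance. The 33 steps counted include this step.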